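Which bonds change in the step `CN(C)C(=O)[C:9](=[CH2:3])[CH2:8][O:1][C:4](N(C)C)=[S:2]>>CN(C)C(=O)[C:9]([CH2:3][S:2][C:4](N(C)C)=[O:1])=[CH2:8]`, and what does each side of it consist of? S2-C3 has to be made, between the sulfur of the thiocarbonyl group and the methylene end of the carbon-carbon double bond, and O1-C8 has to be broken, between the singly bonded oxygen and the other methylene carbon. The step drawn here, read from left to right, is a [3,3] rearrangement of an O-allylic thiono compound to the S-allylic thiolo compound, drawn as one step. In the reactant, C9 has three partners: the carbonyl carbon of a dimethylamide group, the methylene carbon C3, held by a double bond, and the methylene carbon C8, held by a single bond. C8 carries O1, and O1 is singly bonded to C4. C4 bears S2 through a double bond and also carries a dimethylamino group. In the product, C3 is a methylene carbon bonded to S2 and to C9, and S2 is singly bonded to C4. S2-C4 drops to a single bond, and C4-O1 rises to a double bond, which makes C4 a carbonyl carbon bearing O1, S2 and the dimethylamino group. C9-C3 drops to a single bond, and C8-C9 rises to a double bond, which makes C8 the methylene end of the product's carbon-carbon double bond. The geometries come from B3LYP-D3(BJ)/def2-SVP and stay the same at both levels; the comparison is of electronic energies in the gas phase; each reaction energy is taken between the reactant and the product, each at its lowest located minimum. This step's reaction energy is -10.4 kcal/mol at M06-2X/def2-TZVP and -11.7 kcal/mol at ωB97M-V/def2-TZVP; that is a shift of -1.3 kcal/mol. For this class (344 counted steps), the median shift is -1.4 kcal/mol, with eight of ten between -1.8 kcal/mol and -1.1 kcal/mol; this step, one of those counted, lies inside that span. For a further step of this class, take 1.4 kcal/mol off the value at M06-2X/def2-TZVP, and the result estimates that step's reaction energy at ωB97M-V/def2-TZVP, give or take 0.4 kcal/mol, that span's farthest reach from its median; what the margin covers is the shift's spread among the counted steps, not the error of either level. Applied to this step, the rule turns -10.4 kcal/mol into -11.8 kcal/mol (less 1.4 kcal/mol), where ωB97M-V/def2-TZVP gives -11.7 kcal/mol; the two values lie 0.1 kcal/mol apart, inside the margin.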